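The forecaster had before it the two drawn structures, the bonds that change, and the level and medium of the calculation; it had no energy, no length and no bond order. The reactant `C[c:9]1[cH:6][c:1](CO)o[n:2]1` is a five-membered ring of three carbons, a nitrogen and an oxygen. C1 carries the hydroxymethyl group and is joined to the ring oxygen, and N2 sits on the other side of that oxygen. C9 bears the methyl group. In the product `C[C:9]1=[CH:6][C:1]2(CO)O[N:2]12` the C1-N2 bond forms across the ring. The oxygen, C1 and N2 then make up a three-membered ring, and C9, C6, C1 and N2 a four-membered one. As drawn, no bond breaks.

The forecaster reasoned that the delocalised ring system would be given up while two small rings arise at once. It thought that the methyl group on C9 was too remote from the new bond to help. The hydroxymethyl group on C1 was thought to offer no assistance either. From this unassisted ring closure the forecaster expected a very high barrier. The forecaster judged the product to lie at much higher energy than the reactant, and it reasoned that the transition state should therefore be late. It expected the distance between C1 and N2 at that point to be much nearer the bonded value than the starting separation.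

The geometry comes before the energies. The optimised saddle point carries a single imaginary frequency of 689i cm-1, and the reacting atoms C1 and N2 there form a ring of three atoms with the bridging oxygen. In that structure the calculation finds C1-N2 measuring 1.90 Å at the transition state, against C1-N2 measuring 1.45 Å at the product end of the path. On this distance, the blind forecast of 1.85 Å for C1-N2 at the transition state was 0.05 Å too short, which counts as a hit.

How far the bonding has moved at that geometry is a separate question, and it needs a definition: by bond order is meant the Wiberg bond order in the IAO basis, by charge the IAO charge, at B3LYP-D3(BJ)/def2-SVP. The saddle point shows a bond order of 0.39 for C1-N2 at the transition state, and C1-N2 stands at 31% of its change in bond order. Around the four-membered ring in the making stand a bond order of 0.99 for C1-C6, a bond order of 1.63 for C9-C6 and a bond order of 1.16 for C9-N2. The charges at the two ends of the new bond are also available. The starting minimum has C1 with a charge of 0.18 e at the reactant end of the path and N2 with a charge of -0.15 e. The saddle point has C1 with a charge of 0.42 e at the transition state and N2 with a charge of -0.29 e. As to the course of the path, along the path the bonds change in one stage. Regarding the position of the saddle point along it, the blind forecast that the transition state would be late does not hold: the transition state is early.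

The energies remain, and their convention is this: barriers are counted from the minimum at the reactant end of the path; unless something else is named they are given in electronic energy, in the gas phase, at ωB97M-V/def2-TZVP//B3LYP-D3(BJ)/def2-SVP. The bicyclic product is reached with a reaction energy of 66.6 kcal/mol in electronic energy between the minima at the two ends of the path at ωB97M-V/def2-TZVP//B3LYP-D3(BJ)/def2-SVP in the gas phase. For the climb to the saddle point the computed result is a barrier in electronic energy above the minimum at the reactant end of the path at ωB97M-V/def2-TZVP//B3LYP-D3(BJ)/def2-SVP in the gas phase that comes to 90.5 kcal/mol. The blind forecast of 68.0 kcal/mol for the barrier in electronic energy above the minimum at the reactant end of the path at ωB97M-V/def2-TZVP//B3LYP-D3(BJ)/def2-SVP in the gas phase was 22.5 kcal/mol too low.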